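How close can somebody come to the barrier and the bond lengths of this step with nothing but the structures to go on?

Let us begin with what the forecaster could see, and what it could not. It saw the structures, the bonds that change, the level and the medium; every number of the calculation stayed hidden from it. Here is the step: `O=C(Nc1ccccc1)c1cc(cc([c:7]1[O-:4])C(C)C)C(C)C.c1c(ccc([CH2:9][Br:3])c1)F>>c1c([CH2:9][O:4][c:7]2c(cc(C(C)C)cc2C(Nc2ccccc2)=O)C(C)C)ccc(F)c1.[Br-:3]`. Read the drawing with me. The substrate carries its negative charge on O4, which is bonded to the ring carbon C7. The amide group stands on the ring carbon to one side of C7, and an isopropyl group stands on the ring carbon to the other. In the fluorobenzyl bromide, C9 is a methylene carbon bonded to Br3 and to a fluorinated ring. Between the two sides, O4-C9 forms and C9-Br3 breaks. In kind, the step is an SN2 attack on an alkyl halide by an aryloxide.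

The forecaster reasoned that the anion would spread into the ring and the amide group. It expected the amide group to steady O4 through an internal contact. That contact should weaken at the saddle point and raise the barrier. The forecaster judged that the isopropyl group beside the oxygen would add a penalty of its own. The forecaster thought the ring on C9 would lower the barrier. It reasoned that some weak contacts between the two partners would be lost at the saddle point. The forecaster concluded that these effects would balance into one figure for the barrier. It thought the step would be exothermic. It reasoned that O4-C9 would therefore be long at the transition state and that C9-Br3 would be stretched from its length in the reactant.

Now to the calculation. A neural network potential named OrbMol v2 yielded the energies and coordinates. For the barrier, barriers start from the partners' complex, as gas-phase free energy (1 atm, 298 K, low modes after Grimme), except where stated. The calculation shows a barrier that comes to 17.0 kcal/mol. The blind guess of 14.0 kcal/mol for the barrier lies 3.0 kcal/mol under the calculated value. The path was followed from a single starting conformer.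

Next come the bonds themselves, and charges and Wiberg bond orders are those of GFN2-xTB. The saddle point has O4-C9 with a bond order of 0.32 at the transition state, C9-Br3 with a bond order of 0.43 and C7-O4 with a bond order of 1.24. Now the two partners. The substrate has given up charge at the transition state, and the fluorobenzyl bromide has taken up charge at the transition state.

Now the lengths, beginning with the new bond. The optimised structures have an O4-C9 separation of 1.46 Å at the end of the path and O4-C9 at 2.03 Å in the transition structure. The forecast of 2.03 Å for O4-C9 is exactly the calculated value. The bond to bromine comes out with C9-Br3 measuring 1.98 Å at the start of the path and C9-Br3 at 2.54 Å at the saddle. The forecast of 2.35 Å for C9-Br3 is 0.19 Å shorter than the calculated value. The potential approximates ωB97M-V in def2-TZVPD.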